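The structures come first: `C[C:6]([O:7][CH2:4][C:2](OC(F)(F)F)=[CH2:5])=[S:9]>>C[C:6](=[O:7])[S:9][CH2:5][C:2](OC(F)(F)F)=[CH2:4]`. C6 carries a methyl group, a double bond to S9 and a single bond to O7. O7 is joined to the methylene carbon C4, and C4 is joined to C2. C2 carries a trifluoromethoxy group and a double bond to the methylene end C5. Across the arrow, S9-C5 forms and O7-C4 breaks. C6-O7 rises to a double bond and S9-C6 drops to a single bond. C4-C2 gains double-bond character and C2-C5 drops to a single bond.

The step drawn here, read from left to right, is a concerted [3,3] rearrangement of an O-allylic thiono compound to the S-allylic thiolo compound.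

The forecaster reasoned that carbon and oxygen should overlap in a double bond far more strongly than carbon and sulfur. It reasoned that the weaker carbon-sulfur single bond should cost less than that exchange gains. The forecaster concluded that the step should be strongly downhill. The forecaster assumed that the partial breaking of O7-C4 would govern the barrier. It thought that the diffuse orbitals of sulfur would ease S9-C5 formation at long range and would lower the barrier. The forecaster judged that the trifluoromethoxy group on C2 would give a small net acceleration. The methyl on C6 was thought to be a spectator.

What follows is electronic energy at ωB97M-V/def2-TZVP on geometries from B3LYP-D3(BJ)/def2-SVP in the gas phase wherever nothing else is named, with each barrier counted from the reactant at its lowest located minimum. The optimised saddle point is a chair, with the reacting atoms in a ring of six atoms. The calculation gives a 37.2 kcal/mol barrier in electronic energy above the reactant at its lowest located minimum at ωB97M-V/def2-TZVP//B3LYP-D3(BJ)/def2-SVP in the gas phase. On the height of this climb, the blind forecast of 26.0 kcal/mol for the barrier in electronic energy above the reactant at its lowest located minimum at ωB97M-V/def2-TZVP//B3LYP-D3(BJ)/def2-SVP in the gas phase lies 11.2 kcal/mol under the calculated value.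

Several other numbers describe the same saddle point. Zero-point energy comes in first, as a 35.5 kcal/mol barrier in electronic energy with zero-point energy above the reactant at its lowest located minimum at ωB97M-V/def2-TZVP//B3LYP-D3(BJ)/def2-SVP in the gas phase. Enthalpy comes next, as a 35.3 kcal/mol barrier in enthalpy above the reactant at its lowest located minimum at ωB97M-V/def2-TZVP//B3LYP-D3(BJ)/def2-SVP in the gas phase. The free energy of activation is the difference in Gibbs free energy between the saddle point and the reactant, the quantity that enters a rate expression. The harmonic treatment yields a 36.2 kcal/mol barrier in free energy (harmonic, 1 atm) above the reactant at its lowest located minimum at ωB97M-V/def2-TZVP//B3LYP-D3(BJ)/def2-SVP in the gas phase. The treatment of low modes yields a 36.0 kcal/mol barrier in free energy (low modes after Grimme, 1 atm) above the reactant at its lowest located minimum at ωB97M-V/def2-TZVP//B3LYP-D3(BJ)/def2-SVP in the gas phase. With the other standard state, the two treatments yield a 36.2 kcal/mol barrier in free energy (harmonic, 1 M) above the reactant at its lowest located minimum at ωB97M-V/def2-TZVP//B3LYP-D3(BJ)/def2-SVP in the gas phase and a 36.0 kcal/mol barrier in free energy (low modes after Grimme, 1 M) above the reactant at its lowest located minimum at ωB97M-V/def2-TZVP//B3LYP-D3(BJ)/def2-SVP in the gas phase.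

Now the level of theory. The barrier in electronic energy above the reactant at its lowest located minimum in the gas phase, always with the saddle point and the minima on both sides as optimised at B3LYP-D3(BJ)/def2-SVP, comes to 32.6 kcal/mol at B3LYP-D3(BJ)/def2-SVP, 33.4 kcal/mol at B3LYP/6-31G(d), 30.7 kcal/mol at B3LYP-D3(BJ)/6-31G(d), 33.8 kcal/mol at PBE0-D3(BJ)/def2-TZVP and 37.2 kcal/mol at ωB97M-V/def2-TZVP. Against the geometry's own level, going from B3LYP-D3(BJ)/def2-SVP to B3LYP/6-31G(d)//B3LYP-D3(BJ)/def2-SVP, in electronic energy in the gas phase, moves the barrier, counted from the reactant at its lowest located minimum, by 0.8 kcal/mol, which counts as about the same. In the same comparison, going from B3LYP-D3(BJ)/def2-SVP to B3LYP-D3(BJ)/6-31G(d)//B3LYP-D3(BJ)/def2-SVP, in electronic energy in the gas phase, lowers the barrier, counted from the reactant at its lowest located minimum, by 1.9 kcal/mol. Last, going from B3LYP-D3(BJ)/def2-SVP to PBE0-D3(BJ)/def2-TZVP//B3LYP-D3(BJ)/def2-SVP, in electronic energy in the gas phase, raises the barrier, counted from the reactant at its lowest located minimum, by 1.2 kcal/mol.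

The path ends at a -13.9 kcal/mol reaction energy in electronic energy between the minima at the two ends of the path at ωB97M-V/def2-TZVP//B3LYP-D3(BJ)/def2-SVP in the gas phase. The geometry's own level has a -12.9 kcal/mol reaction energy in electronic energy between the minima at the two ends of the path at B3LYP-D3(BJ)/def2-SVP in the gas phase. The two sides come to a -14.4 kcal/mol reaction energy in electronic energy between the separate, relaxed molecules of the two sides at ωB97M-V/def2-TZVP//B3LYP-D3(BJ)/def2-SVP in the gas phase. The blind forecast of -16.0 kcal/mol for the reaction energy in electronic energy between the separate, relaxed molecules of the two sides at ωB97M-V/def2-TZVP//B3LYP-D3(BJ)/def2-SVP in the gas phase lies 1.6 kcal/mol under the calculated value and counts as a hit.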